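`C=C[N:5]=[N+:9]=[N-:4].CC(C)(C)O[C:8](C)=[CH2:2]`

Let us write down the one change: the group on N5 of the azide. On one side of the board it is a vinyl group, on the other a cyanomethyl group, and the partner stays the same. Here is the vinyl member as drawn: `C=C[N:5]=[N+:9]=[N-:4].CC(C)(C)O[C:8](C)=[CH2:2]>>C=C[N:5]1[N:9]=[N:4][CH2:2][C@:8]1(C)OC(C)(C)C`. The cyanomethyl member starts from `N#CCN=[N+]=[N-]` and meets the same partner, `C=C(C)OC(C)(C)C`.

Let us read the labels slowly. N5 carries the varied group, N9 stands in the middle of the azide and N4 at its open end. In the partner, C8 carries the methyl and the tert-butoxy group, and C2 is the methylene end. Two bonds form, N5-C8 and N4-C2, and the new ring holds five atoms: N5, N9, N4, C2 and C8. C8-C2 drops to a single bond, and so does N5-N9. The varied group sits directly on an atom that gains a bond.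

We have some questions on the board. How high is the barrier in each member? Which of the two new bonds has come further at each transition state? What charge sits on N5, the atom that carries the change? Does the step end at the same energy?

Energies first, and one convention for all of them: unless something else is named, an energy here is an electronic energy at ωB97M-V/def2-TZVP on geometries from B3LYP-D3(BJ)/def2-SVP in the gas phase and a barrier is counted from the separated molecules. For the barrier itself, from the cyanomethyl member to the vinyl member the barrier in electronic energy above the separated molecules at ωB97M-V/def2-TZVP//B3LYP-D3(BJ)/def2-SVP in the gas phase goes up by 2.8 kcal/mol, from 16.7 kcal/mol to 19.5 kcal/mol.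

Now each transition state in turn. For the bonds and atoms, by bond order is meant the Wiberg bond order in the IAO basis, by charge the IAO charge, at B3LYP-D3(BJ)/def2-SVP. The change stands on N5, and the new bond at N5 is N5-C8. We set that bond beside N4-C2. Reading the two bonds against each other, at the transition state of the vinyl member, N4-C2 is further along than N5-C8. Turning to the cyanomethyl group, N4-C2 is further along than N5-C8 at the transition state of the cyanomethyl member. And where on the path do the two saddle points stand? The transition state is early in both members.

Next we lay the two structures beside each other: the two members are about the same in the share of its change in bond order that N5-C8 has made, the share of its change in bond order that N4-C2 has made, the charge on N4, the charge on C8 and the charge on C2, all at the transition state. Now N5 itself. At this atom, the charge on N5 at the transition state of the cyanomethyl member, -0.30 e, is more negative than that at the transition state of the vinyl member, -0.24 e.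

And the end of the step, the ring as drawn on the right of the board? The reaction energy in electronic energy between the separate, relaxed molecules of the two sides at ωB97M-V/def2-TZVP//B3LYP-D3(BJ)/def2-SVP in the gas phase for the vinyl member, -29.8 kcal/mol, is higher than that for the cyanomethyl member, -31.1 kcal/mol.

How far does the gap between the members hang on the method? We take the two barriers once again: the barrier in electronic energy above the separated molecules at B3LYP-D3(BJ)/def2-SVP in the gas phase for the vinyl member, 12.0 kcal/mol, is higher than that for the cyanomethyl member, 8.6 kcal/mol.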